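In the rearrangement `C[O:5][C:6](=O)[C@H:9](C)[O:8]O>>C[O:5][C@H:9](C)[C:6](=O)[O:8]O`, C9-O5 and C6-O8 have to form, and C9-O8 and C6-O5 have to break. The reactant is a methyl ester: O5 carries a methyl group and is bonded to the carbonyl carbon C6. The neighbouring carbon C9 bears a hydrogen, a second methyl group and the hydroperoxy group, attached through O8. In the product the two oxygens have exchanged their carbons: O5, still with its methyl group, is bonded to C9, and O8, still bonded to its terminal oxygen, is bonded to C6, which keeps its carbonyl oxygen. C6 and C9 remain joined to each other in both structures, and C9 keeps its hydrogen and its methyl group. No atom leaves or enters, so the two sides are isomers. At the transition state the reacting atoms form a ring of four atoms. Two matters remain open that the drawings alone do not settle: where along the path the transition state lies, and in what sequence the four bonds change.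

Throughout this discussion, energies are given in electronic energy at B3LYP-D3(BJ)/def2-SVP in the gas phase, unless something else is named, and a barrier is counted from the minimum at the reactant end of the path. Further, charges are IAO charges and bond orders are Wiberg bond orders in the IAO basis.

Following the path from the reactant end, the atom to look at is O5, with its bonds to C6 and C9: at 24% of the stretch of the path in which the bonds change the electronic energy at B3LYP-D3(BJ)/def2-SVP in the gas phase is 87.4 kcal/mol above the minimum at the reactant end of the path, with C9-O5 at 1.94 Å (bond order 0.28), C6-O8 at 2.22 Å (0.08), C9-O8 at 1.80 Å (0.55), C6-O5 at 1.94 Å (0.37). Where does the transition state lie on this stretch? The transition state comes at 30% of the stretch of the path in which the bonds change. The climb to it comes out as a barrier in electronic energy above the minimum at the reactant end of the path at B3LYP-D3(BJ)/def2-SVP in the gas phase that comes to 92.9 kcal/mol. Beside that figure stands a barrier in electronic energy above the minimum at the reactant end of the path at ωB97M-V/def2-TZVP//B3LYP-D3(BJ)/def2-SVP in the gas phase that comes to 93.7 kcal/mol. How far have the four bonds changed at the transition state? The four forming and breaking bonds have made 50% of their change in bond order at the transition state, on average: by that measure (under 40% early, over 60% late) it is central; where it lies on the way, in per cent of the stretch, is another measure. Which of the two new bonds has come further there? C9-O5 is further along than C6-O8 at the transition state. And which of the two breaking bonds? At the transition state, C9-O8 is less advanced than C6-O5.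

Do the two bonds at C6 change together or one after the other? Along the path C6-O5 changes before C6-O8. At what point of the stretch is each of them half changed? C6-O5 is half changed at 17% of the stretch of the path in which the bonds change, and C6-O8 is half changed at 48% of that stretch. The path runs in two stages through a single transition state, with no minimum between them.

The atom to look at now is O8, with its new bond to C6: at 99% of the stretch of the path in which the bonds change the electronic energy at B3LYP-D3(BJ)/def2-SVP in the gas phase is 10.1 kcal/mol above the minimum at the reactant end of the path, with C9-O5 at 1.40 Å (bond order 0.98), C6-O8 at 1.41 Å (0.91), C9-O8 at 2.40 Å (0.03), C6-O5 at 2.43 Å (0.04). The point at 99% of that stretch is not the path's end: its energy stands 13.3 kcal/mol above the minimum at the product end of the path. The calculation gives a reaction energy of -3.2 kcal/mol in electronic energy between the minima at the two ends of the path at B3LYP-D3(BJ)/def2-SVP in the gas phase.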